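Student: In `N[c:6]1[cH:9][c:8](O)[nH][cH:3]1>>N[C:6]1=[CH:9][C@:8]2(O)N[C@H:3]12`, which bonds have to be made and broken, and what does the step cost?

Tutor: The one bond to be made is C8-C3, across the ring of `Nc1c[nH]c(O)c1`. The class of this step gathers steps that start from one molecule, drawn from two public data sets and recomputed at one level, in each of which, as here, a carbon-carbon bond forms, an aromatic carbon-carbon bond becomes a double bond, two aromatic carbon-carbon bonds become single bonds and two aromatic carbon-nitrogen bonds become single bonds. The sorting looks at the changing bonds and at which of them share an atom, at nothing beyond in the molecule; the members hold up to 9 non-hydrogen atoms.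

Now to the step atom by atom. The reactant is one molecule, a pyrrole whose five ring atoms run C6, C9, C8, the ring nitrogen with its hydrogen, and C3. C8 carries a hydroxyl group, C6 carries an amino group, and C9 and C3 each carry a hydrogen. C8 and C3 are the two carbons bonded to the ring nitrogen, and that nitrogen is their one common neighbour. The other three changes lie along the carbon path between those two atoms: C8-C9 drops to a single bond, C6-C9 rises to a double bond, and C6-C3 drops to a single bond. The product `N[C:6]1=[CH:9][C@:8]2(O)N[C@H:3]12` is bicyclic: C8-C3 is shared by a new three-membered ring, which holds the nitrogen, and a new four-membered ring, which holds C6 and C9. C8 now bears the hydroxyl group, the nitrogen, C3 and C9, and C3 bears its hydrogen, the nitrogen, C8 and C6. The new double bond has the amino group on C6 at one end and a hydrogen on C9 at the other. Both C8 and C3 are drawn as stereocentres.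

In this class one molecule passes through the saddle point; its barriers here are measured from the minimum at the reactant end of the path, at B3LYP-D3(BJ)/def2-SVP, on that level's own geometries and harmonic frequencies, the gas ideal at 1 atm, 298.15 K. Zero-point energy, thermal enthalpy and entropy all change on the way up; the first two changes, and minus the temperature times the third, make the electronic barrier a free energy of activation. This step's barrier is 83.9 kcal/mol in electronic energy and 81.9 kcal/mol in free energy: a correction of -2.0 kcal/mol. 58 steps of the class are counted: their median correction is -1.8 kcal/mol, and four of five run from -2.8 kcal/mol to -0.9 kcal/mol; this step's correction lies inside that range. On a further step of the class take 1.8 kcal/mol off the electronic barrier and keep a margin of 1.0 kcal/mol: that held in at least four of five counted steps. What the median correction gives here, 82.1 kcal/mol, misses the computed 81.9 kcal/mol by 0.2 kcal/mol: inside the margin.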